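The ring of atoms in which the bonds change is drawn from two molecules, and the reaction shows both: `C/[CH:8]=[CH:3]/[CH:7]=[CH:5]/Cl.Fc1cccc(C[CH:9]=[O:2])c1>>C[C@@H:8]1[CH:3]=[CH:7][C@H:5](Cl)[C@H:9](Cc2cccc(F)c2)[O:2]1`. The chain contributes C8, C3, C7 and C5, with the methyl group on C8 and the chlorine on C5; the aldehyde contributes C9 and O2. At the saddle point these reacting atoms form a ring of six atoms, and the transition state is endo. The step drawn here, read from left to right, is a hetero-Diels-Alder reaction of a diene with a heterodienophile.

Which bonds change along the path? C5-C9 forms and C8-O2 forms. C9-O2 drops to a single bond. C5-C7 drops to a single bond and C3-C8 drops to a single bond, while C7-C3 rises to a double bond. The drawn product is a six-membered ring that holds O2, with the fluorobenzyl group on C9.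

Where do the geometries come from? The saddle point and the minima on both sides were optimised at B3LYP-D3(BJ)/def2-SVP, and every other level here is a single point on those geometries. Energies are given in electronic energy at B3LYP-D3(BJ)/def2-SVP in the gas phase and a barrier is counted from the separated molecules, unless something else is named. Two questions are now open: what does another basis set do to the barrier of this saddle point, and what does another functional do to it?

Start with the basis set, keeping the functional of the geometry's own level. From B3LYP-D3(BJ)/def2-SVP to B3LYP-D3(BJ)/6-31G(d)//B3LYP-D3(BJ)/def2-SVP the barrier, counted from the separated molecules, moves by 0.5 kcal/mol: the two values count as about the same; both barriers are in electronic energy in the gas phase.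

Now the functional changes, and the basis set of the geometry's own level stays. From B3LYP-D3(BJ)/def2-SVP to PBE0-D3(BJ)/def2-SVP//B3LYP-D3(BJ)/def2-SVP the barrier, counted from the separated molecules, falls by 1.3 kcal/mol; both barriers are in electronic energy in the gas phase.

How high does the barrier stand at each level? For the geometry's own level the calculation arrives at a barrier of 12.1 kcal/mol above the separated molecules, in electronic energy at B3LYP-D3(BJ)/def2-SVP in the gas phase. The single point with the other basis set yields a barrier of 12.6 kcal/mol above the separated molecules, in electronic energy at B3LYP-D3(BJ)/6-31G(d)//B3LYP-D3(BJ)/def2-SVP in the gas phase. The single point with the other functional comes out at a barrier of 10.8 kcal/mol above the separated molecules, in electronic energy at PBE0-D3(BJ)/def2-SVP//B3LYP-D3(BJ)/def2-SVP in the gas phase.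

What lies between the two sides of the reaction, the separated chain and aldehyde on the left and the product on the right? The geometry's own level has a reaction energy that comes to -29.7 kcal/mol between the separate, relaxed molecules of the two sides, in electronic energy at B3LYP-D3(BJ)/def2-SVP in the gas phase. With the other basis set there stands a reaction energy that comes to -29.1 kcal/mol between the separate, relaxed molecules of the two sides, in electronic energy at B3LYP-D3(BJ)/6-31G(d)//B3LYP-D3(BJ)/def2-SVP in the gas phase. With the other functional there stands a reaction energy that comes to -37.1 kcal/mol between the separate, relaxed molecules of the two sides, in electronic energy at PBE0-D3(BJ)/def2-SVP//B3LYP-D3(BJ)/def2-SVP in the gas phase.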